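Start with what is drawn. In `O=[C:3]=[CH:1]Cl` the chlorine sits on C1, which also bears one hydrogen and is double-bonded to C3, and C3 carries the terminal oxygen. In `N#Cc1cccc([CH:8]=[O:6])c1` the aldehyde carbon C8 bears one hydrogen and the aromatic ring and is double-bonded to O6, and the cyano group stands meta to C8 on that ring.

What must happen for a lactone to appear? Two bonds form, C1-C8 and C3-O6, while C1-C3 and C8-O6 each drop to a single bond. The product ring has four atoms, and the chlorine and the aryl group stand on neighbouring ring carbons. Both paths make the same bonds. They differ by name: one ends in the cis lactone `N#Cc1cccc([C@H]2OC(=O)[C@H]2Cl)c1`, the other in the trans lactone `N#Cc1cccc([C@H]2OC(=O)[C@@H]2Cl)c1`.

What could tell two such paths apart before any energy is known? The forecaster pictured an approach that would bring the chlorine and the aryl group close to one another. It reasoned that on the cis path the two groups would stand on the same side of the forming ring. It reasoned that on the trans path they would stand on opposite sides and leave only a hydrogen facing each group. The forecaster thought that the small size of chlorine would temper the cost of that contact. The forecaster expected that the trans lactone path would have the lower barrier, and it guessed a figure for the gap.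

The level is ωB97M-V/def2-TZVP//B3LYP-D3(BJ)/def2-SVP in the gas phase and the energies are given in electronic energy, unless something else is named; a barrier is counted from the separated molecules. The blind forecast that the trans lactone path would have the lower barrier holds: the barrier in electronic energy above the separated molecules at ωB97M-V/def2-TZVP//B3LYP-D3(BJ)/def2-SVP in the gas phase on the trans lactone path, 16.9 kcal/mol, is lower than that on the cis lactone path, 18.8 kcal/mol. On the size of the separation, the blind forecast of 1.5 kcal/mol for the gap by which the trans lactone path would lie below the other, both barriers taken in electronic energy above the separated molecules at ωB97M-V/def2-TZVP//B3LYP-D3(BJ)/def2-SVP in the gas phase, came out 0.4 kcal/mol too small, which counts as a hit.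

What can be stated about the pair on the energies alone? The trans lactone path is favoured over the cis lactone path, of the paths computed, and the barrier in electronic energy above the separated molecules at ωB97M-V/def2-TZVP//B3LYP-D3(BJ)/def2-SVP in the gas phase of the cis lactone path lies 1.9 kcal/mol above that of the trans lactone path.

Do the two products differ in energy as well? The reaction energy in electronic energy between the separate, relaxed molecules of the two sides at ωB97M-V/def2-TZVP//B3LYP-D3(BJ)/def2-SVP in the gas phase on the trans lactone path, -34.7 kcal/mol, and that on the cis lactone path, -34.6 kcal/mol, are about the same.

The next thing to know is what each transition state looks like in its bonds. The bond orders are of Wiberg's kind, in the IAO basis, at B3LYP-D3(BJ)/def2-SVP. The transition state is early in both paths.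

Do the two paths differ in overall progress? The two paths are about the same in the mean share of their change in bond order that the two forming bonds have made, the share of its change in bond order that C1-C8 has made and the share of its change in bond order that C3-O6 has made, all at the transition state.

One quantity remains to compare, the balance between the forming bonds. The synchronicity at the transition state of the trans lactone path, 0.58, is smaller than that at the transition state of the cis lactone path, 0.66.

Which forming bond has come further on each path? At the transition state of the cis lactone path, C3-O6 is further along than C1-C8. Turning to the other path, at the transition state of the trans lactone path, C1-C8 is less advanced than C3-O6.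

One thing is left to check: the same two barriers at the level that supplied the geometries. The barrier in electronic energy above the separated molecules at B3LYP-D3(BJ)/def2-SVP in the gas phase on the cis lactone path, 12.9 kcal/mol, is higher than that on the trans lactone path, 10.4 kcal/mol.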